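The groups at the reacting atoms can be read from the drawing: `COc1ccc([C:8]#[N+:1][S-:9])cc1.C[C:3]1=[CH:7]C1>>COc1ccc([C:8]2=[N:1][S:9][C@@H:7]3C[C@:3]23C)cc1`. As drawn, from left to right, this step is a 1,3-dipolar cycloaddition of a nitrile sulfide to an alkene. In the nitrile sulfide, C8 carries a phenyl ring with a methoxy group in the para position and is joined to N1 by a triple bond. N1 bears the formal positive charge, and S9, bonded to N1 alone, bears the formal negative charge. The alkene partner is a cyclopropene: C3 and C7 are its two doubly bonded carbons, and a methylene group bridges them to close the three-membered ring. C3 carries a methyl group and C7 a single hydrogen. Two bonds form. C8-C3 joins the carbon bearing the aryl group to the carbon bearing the methyl group, and S9-C7 joins the sulfur to the carbon bearing the hydrogen. C3-C7 drops to a single bond, and C8-N1, triple in the reactant, is drawn as a double bond in the product. The product carries no formal charges. Its five-membered ring contains C8, N1, S9, C7 and C3, and it shares the C3-C7 edge with the three-membered ring. In this bicyclic product, C3 bears the methyl group and no hydrogen, while C7 bears sulfur and one hydrogen; both carbons are stereocentres. Each barrier stands above the separated molecules; a solvent model enters by single points alone, on the geometries optimised in the gas phase; all barriers rest on electronic energies from B3LYP-D3(BJ)/def2-SVP. For this step the calculation gives a barrier of 3.3 kcal/mol in the gas phase and of 5.9 kcal/mol in a conductor-like polarizable continuum model of acetonitrile, a shift of +2.6 kcal/mol with the change of medium. Across the 570 steps counted in this class, the shift of the barrier has +2.6 kcal/mol as its median and +1.7 kcal/mol to +4.4 kcal/mol as the span of eight in ten; this step belongs to those counted and lies within that span. With a further step of the class in view, to get the barrier in the conductor-like model of acetonitrile, add 2.6 kcal/mol to the one in the gas phase; the margin that goes with the estimate is 1.8 kcal/mol, the farthest that the span runs from its median; the margin is on the shift alone, not on how true the continuum model is; with 1.8 kcal/mol of margin on 2.6 kcal/mol, eight cases of ten share the sign of the shift, while its size runs from +1.7 kcal/mol to +4.4 kcal/mol. Put to this step, the rule gives 3.3 kcal/mol plus 2.6 kcal/mol, or 5.9 kcal/mol: to the tenth the barrier computed in the conductor-like model of acetonitrile; with nothing added the gap would be 2.6 kcal/mol.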